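Start at the reactant end, with every bond still as drawn. The molecule is `CO[CH:5]([CH:8]=O)[CH2:2][NH:9]N`. C5 carries a methoxy group, the aldehyde carbon C8 and the methylene carbon C2. C2 in turn holds N9, the inner nitrogen of a hydrazine unit. The products are `CO[CH:5]=[CH2:2]` and `N[NH:9][CH:8]=O`. What has to happen to get from one to the other can be read off these drawings. N9-C8 forms. C5-C8 breaks. C2-N9 breaks. C5-C2 rises to a double bond. The four reacting atoms C5, C8, N9 and C2 make up a ring of four atoms at the transition state.

A sceptic now has a list of things that the drawings leave open. Does the path pass through an intermediate, or is there a single hill? Where on the path does the transition state stand? How do the forming bond and the nitrogen's old bond compare at that place? And how high is the hill?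

Two conventions are needed to read any of the answers. On the bonds: by bond order is meant the Wiberg bond order in the IAO basis, by charge the IAO charge. On the energies: unless something else is named, an energy here is an electronic energy at B3LYP-D3(BJ)/def2-SVP in the gas phase, and a barrier is counted from the minimum at the reactant end of the path.

On the shape of the hill, the calculation finds that the path runs in one stage.

Now walk along it. The thing to look at near the start of the stretch is the distance between N9 and the aldehyde carbon, set beside the two bonds that will be given up. In the computed path, at 24% of the stretch of the path in which the bonds change the electronic energy at B3LYP-D3(BJ)/def2-SVP in the gas phase is 16.2 kcal/mol above the minimum at the reactant end of the path, with N9-C8 at 1.88 Å (bond order 0.39), C5-C8 at 1.58 Å (0.88), C2-N9 at 1.50 Å (0.96).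

Next question: where is the top? According to the path, the transition state comes at 63% of the stretch of the path in which the bonds change. A position along the stretch is one measure; the state of the bonds is another, and judged by how far the bond changes have come, the transition state is central. What of N9, which trades one carbon partner for another? For its two bonds, N9-C8 and C2-N9 are about equally far along at the transition state.

How high is the top, then? The path's own level yields a barrier in electronic energy above the minimum at the reactant end of the path at B3LYP-D3(BJ)/def2-SVP in the gas phase that comes to 56.1 kcal/mol. A sceptic asks whether a second method on the same geometries tells something else, and it returns a barrier in electronic energy above the minimum at the reactant end of the path at ωB97M-V/def2-TZVP//B3LYP-D3(BJ)/def2-SVP in the gas phase that comes to 60.3 kcal/mol.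

What remains is the far side of the hill. The things to check there are whether the two fragments still hold on to each other through C5-C8 and C2-N9, and what N9-C8 has become. Past the top, at 76% of the stretch of the path in which the bonds change the electronic energy at B3LYP-D3(BJ)/def2-SVP in the gas phase is 46.5 kcal/mol above the minimum at the reactant end of the path, with N9-C8 at 1.52 Å (bond order 0.88), C5-C8 at 2.09 Å (0.21), C2-N9 at 2.13 Å (0.13).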